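`O=C1CC[N+:4](=[CH2:1])[N-:7]1.COC(OC)[CH:2]=[CH2:9]>>COC(OC)[C@@H:2]1[N:7]2C(=O)CC[N:4]2[CH2:1][CH2:9]1`

`O=C1CC[N+:4](=[CH2:1])[N-:7]1.COB(OC)[CH:2]=[CH2:9]>>COB(OC)[C@H:2]1[N:7]2C(=O)CC[N:4]2[CH2:1][CH2:9]1`

The two reactions shown share their class: either one, taken from left to right as drawn, is a 1,3-dipolar cycloaddition of an azomethine imine to an alkene.

Single change: the group on C2, dimethoxymethyl in the dimethoxymethyl member, dimethoxyboryl in the dimethoxyboryl member. The atom attached to C2 is a carbon with two methoxy groups and a hydrogen in the dimethoxymethyl member, a boron with two methoxy groups in the dimethoxyboryl member. Left-hand side, both members: two separate molecules. One is a five-membered ring with two adjacent nitrogens and a carbonyl group. In it, N4 carries a formal plus charge and a double bond to the methylene carbon C1, and N7, bonded to N4, carries a formal minus charge. The other is the alkene: C2 double-bonded to the terminal methylene carbon C9. Right-hand side: one neutral molecule with two five-membered rings sharing the nitrogen-nitrogen bond. Two bonds are new, C1-C9 and N7-C2. C1-N4 drops to a single bond, C9-C2 drops to a single bond, and the formal charges on N4 and N7 are gone. The changed group stands directly on C2, an atom whose bonds change, on both sides: at left on an alkene carbon, at right on a ring carbon bonded to N7 and C9.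

Both reaction energies are defined alike: the difference between the separate, relaxed molecules of the two sides, with the left-hand side subtracted; neither the kind of energy nor the level changes: each number is an electronic reaction energy at B3LYP-D3(BJ)/def2-SVP; a difference of 1.0 kcal/mol or less is too close to call; above that, the lower reaction energy is the more negative or less positive one; in the solvent model no structure is relaxed again: reactants and products stand as optimised in the gas phase.

Taken in the gas phase, the reaction energy is -49.5 kcal/mol in the dimethoxymethyl member's case and -44.8 kcal/mol in the dimethoxyboryl member's; the dimethoxymethyl member's reaction energy is the lower of the two, by 4.7 kcal/mol.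

In a conductor-like polarizable continuum model of toluene, -45.1 kcal/mol is computed as the reaction energy of the dimethoxymethyl member, -40.4 kcal/mol as that of the dimethoxyboryl member; the dimethoxymethyl member's reaction energy is the lower of the two, by 4.7 kcal/mol.

Run the dimethoxyboryl member's reaction forwards and the dimethoxymethyl member's backwards, on paper: the energy of that exchange is the dimethoxyboryl member's reaction energy less the dimethoxymethyl member's.

Between the gas phase and the conductor-like model of toluene the shifts in reaction energy are +4.4 kcal/mol for the dimethoxymethyl member, +4.4 kcal/mol for the dimethoxyboryl member: the difference stays at +4.7 kcal/mol, the same to the tenth.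

Within the class (288 counted pairs from 303 reactions), 0.4 kcal/mol is the median size of a difference's change, 2.9 kcal/mol that of a reaction energy's shift; in eight pairs out of ten the change is 0.8 kcal/mol or less; ranking is possible in the gas phase for 200 pairs: in the conductor-like model of toluene the ranking comes out the same in 184, opposite in none, too close to call in 16; the pairs counted for the class include this pair.

For a pair of the class that was not counted, estimate the difference in the conductor-like model of toluene by the one in the gas phase; eight times out of ten the two lie within 0.8 kcal/mol; of the 200 ranked pairs the ranking survives in 184; a difference changes by 0.4 kcal/mol in the median, a reaction energy on its own shifts by 2.9 kcal/mol: at least twice as much; agreement between the two settings is counted; the accuracy of the continuum model is a separate matter.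

The rule holds exactly here: the difference is the same to the tenth at both settings; the dimethoxymethyl member stays the lower member, in the gas phase and in the conductor-like model of toluene.

How often such an estimate holds was counted on some computed cases of the class; for further cases it may hold less often.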